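`Br[C:5]([CH:1]=[CH2:3])=[CH2:4].C1CC1[CH:2]=[O:6]`

The carbonyl carbon C2 of the aldehyde bears a cyclopropyl ring in `[O:6]=[CH:2]C1CC1` and a methoxymethyl chain in `COC[CH:2]=[O:6]`. The partner in both reactions is the same diene, `[CH2:3]=[CH:1][C:5](=[CH2:4])Br`, with bromine on C5. The methylene end C3 bonds to C2 and the methylene end C4 bonds to O6, and a ring closes. C1-C5 rises to a double bond, while C3-C1, C5-C4 and C2-O6 each drop to a single bond. The varied group stands on C2, an atom that gains a new bond. O6, its neighbour, gains the other new bond. In the cyclopropyl group a ring carbon is attached to C2, and in the methoxymethyl chain an ether oxygen stands on the carbon attached to C2.

What should this change do to the barrier? The forecaster reasoned that the barrier would depend mainly on how electrophilic C2 is. It expected the cyclopropyl ring to conjugate with the carbonyl group and to leave C2 less electrophilic. The forecaster argued that part of this conjugation would be lost on the way to the transition state. The forecaster thought that the ether oxygen of the methoxymethyl chain would pull electron density from C2 and would make it more electrophilic. The chain should also have no such conjugation to give up. The forecaster concluded that the methoxymethyl member would have the lower barrier, and it guessed a size for the gap between the two.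

The level is ωB97M-V/def2-TZVP//B3LYP-D3(BJ)/def2-SVP in the gas phase and the energies are given in electronic energy, unless something else is named; a barrier is counted from the separated molecules. On the direction, the blind forecast that the methoxymethyl member would have the lower barrier holds: the barrier in electronic energy above the separated molecules at ωB97M-V/def2-TZVP//B3LYP-D3(BJ)/def2-SVP in the gas phase for the cyclopropyl member, 29.3 kcal/mol, is higher than that for the methoxymethyl member, 23.3 kcal/mol. The blind forecast of 2.5 kcal/mol for the gap by which the methoxymethyl member would lie below the other, both barriers taken in electronic energy above the separated molecules at ωB97M-V/def2-TZVP//B3LYP-D3(BJ)/def2-SVP in the gas phase, came out 3.5 kcal/mol too small. Read from one member to the other, the barrier in electronic energy above the separated molecules at ωB97M-V/def2-TZVP//B3LYP-D3(BJ)/def2-SVP in the gas phase of the methoxymethyl member lies 6.0 kcal/mol below that of the cyclopropyl member.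

What do the two transition states look like? In each member the reacting atoms form a ring of six atoms, on an endo path. By bond order is meant the Wiberg bond order in the IAO basis, by charge the IAO charge, at B3LYP-D3(BJ)/def2-SVP. How far has C3-C2 come, the new bond on the atom that carries the varied group? How far has C4-O6 come, the new bond on its neighbour? And what charge sits on the four atoms of these two bonds? The two members are about the same in the share of its change in bond order that C3-C2 has made, the share of its change in bond order that C4-O6 has made, the charge on C3, the charge on C4, the charge on C2 and the charge on O6, all at the transition state. As for the place on the path, the transition state is central in both members.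

Where does the step end? Each product is a six-membered ring that holds O6, with bromine on C5 and the varied group on C2: `BrC1=CC[C@H](C2CC2)OC1` for the cyclopropyl member and `COC[C@H]1CC=C(Br)CO1` for the methoxymethyl member. For these two products, the reaction energy in electronic energy between the separate, relaxed molecules of the two sides at ωB97M-V/def2-TZVP//B3LYP-D3(BJ)/def2-SVP in the gas phase for the cyclopropyl member, -25.5 kcal/mol, is higher than that for the methoxymethyl member, -30.8 kcal/mol.

How far does the gap between the barriers hang on the level? The barrier in electronic energy above the separated molecules at B3LYP-D3(BJ)/def2-SVP in the gas phase for the methoxymethyl member, 17.9 kcal/mol, is lower than that for the cyclopropyl member, 24.4 kcal/mol.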